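`CC(=O)[N-:7][N+:8](C)=[CH2:1].C[CH:2]=[CH2:6]`

The one change sits on C2 of the alkene partner: a methyl group in `[CH2:6]=[CH:2]C`, a formyl group in `C=CC=O`. Everything else stays as it was. The other partner is `[CH2:1]=[N+:8](C)[N-:7]C(C)=O` in both reactions, with a formal minus on N7, which also carries the acetyl group, and a formal plus on N8, which is doubly bonded to the methylene carbon C1.

Now read the reaction off the drawing. Two bonds form, C1-C2 and N7-C6, while C1-N8 and C2-C6 each drop to a single bond. Each product is a five-membered ring with two nitrogens side by side. The changed group therefore stands directly on a reacting atom, C2, and C6, the bare methylene end of the alkene, is its neighbour.

That leaves a few plain questions for anyone planning this pair. How high is each barrier? How far has each new bond come at the transition state, and how evenly do the two bonds move? Where does each step end?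

Start with the barrier. For all that comes, energies are given in electronic energy at ωB97M-V/def2-TZVP//B3LYP-D3(BJ)/def2-SVP in the gas phase, unless something else is named, and a barrier is counted from the separated molecules. Going from the methyl member to the formyl member lowers the barrier in electronic energy above the separated molecules at ωB97M-V/def2-TZVP//B3LYP-D3(BJ)/def2-SVP in the gas phase by 6.7 kcal/mol, from 13.3 kcal/mol to 6.6 kcal/mol.

Next, the transition states themselves. The calculation has an exo one for the methyl member and an exo, s-trans one for the formyl member. To judge bond progress, note that the bond orders are of Wiberg's kind, in the IAO basis, at B3LYP-D3(BJ)/def2-SVP. The bond to look at straight away is C1-C2, made at the carbon that carries the changed group. The share of its change in bond order that C1-C2 has made at the transition state of the methyl member, 34%, is larger than that at the transition state of the formyl member, 26%. The other new bond, N7-C6, is made at the neighbouring carbon. For this one, The share of its change in bond order that N7-C6 has made at the transition state of the formyl member, 36%, is larger than that at the transition state of the methyl member, 28%.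

How evenly are the two bonds being made in each case? The synchronicity at the transition state of the methyl member, 0.91, is larger than that at the transition state of the formyl member, 0.83.

Now the two new bonds as a pair. The mean share of their change in bond order that the two forming bonds have made at the transition state of the methyl member, 31%, and that at the transition state of the formyl member, 31%, are about the same. As for the position of the saddle point on the path, the transition state is early in both members.

Then the finished rings, measured against their starting molecules. The reaction energy in electronic energy between the separate, relaxed molecules of the two sides at ωB97M-V/def2-TZVP//B3LYP-D3(BJ)/def2-SVP in the gas phase for the methyl member, -49.0 kcal/mol, is lower than that for the formyl member, -46.8 kcal/mol.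

What do the barriers look like with the method that built the structures? The barrier in electronic energy above the separated molecules at B3LYP-D3(BJ)/def2-SVP in the gas phase for the formyl member, 1.6 kcal/mol, is lower than that for the methyl member, 7.8 kcal/mol.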